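As drawn, `FC(F)(F)[C:2]1=[C:3](C(F)(F)F)[C@@:4]2(c3ccco3)O[C@@H:5]1[CH:8]=[CH:1]2>>FC(F)(F)[c:2]1[c:3](C(F)(F)F)[c:4](-c2ccco2)o[cH:5]1.[CH:1]#[CH:8]` carries a trifluoromethyl group on C2 and another on C3, a furyl group on C4 and one hydrogen on C5, and C1 and C8 bear one hydrogen each. As drawn, from left to right, this step is a retro-Diels-Alder loss of an alkyne from a 7-oxanorbornadiene to a furan.

The reactant is a bicycle of six ring carbons and one oxygen. C4 and C5 are its two bridgeheads, and the oxygen links them directly. Two carbon bridges span the same pair of atoms: C3 and C2, joined by a double bond, and C1 and C8, also joined by a double bond. Each carbon bridge closes a five-membered ring with the oxygen, and the two carbon bridges close a six-membered carbocycle between them. The furyl group on C4 is a separate furan ring, attached through the carbon next to its oxygen, and none of its bonds is among those that change.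

Two bonds break: C4-C1 and C5-C8. These are the links that tie the unsubstituted bridge to the two bridgeheads. C1 and C8 depart as ethyne, each carbon keeping its hydrogen, and C8-C1 is now a triple bond. The new furan ring consists of the oxygen, C4, C3, C2 and C5: C4-C3 and C2-C5 are its double bonds, and C3-C2 drops to a single bond. The product is thus two furan rings joined by the bond from C4 to the furyl group, with the two trifluoromethyl groups on adjacent ring carbons.

Electronic energies in the gas phase, barriers from the reactant at its lowest located minimum; both levels on geometries from B3LYP-D3(BJ)/def2-SVP. This step's barrier reads 33.7 kcal/mol at B3LYP-D3(BJ)/def2-SVP and 39.9 kcal/mol at ωB97M-V/def2-TZVP, a move by +6.2 kcal/mol. The 153 steps of its class computed alike show +5.4 kcal/mol in the median for that change, eight of ten between +3.9 kcal/mol and +7.1 kcal/mol: this step lies inside that span. In eight of ten or more of these steps the class's median, added to the barrier at B3LYP-D3(BJ)/def2-SVP, gave the barrier at ωB97M-V/def2-TZVP to within 1.7 kcal/mol: on a next step of the class computed alike allow for that much. On this step itself 33.7 kcal/mol with the median added gives 39.1 kcal/mol, 0.8 kcal/mol from the 39.9 kcal/mol at ωB97M-V/def2-TZVP: within that allowance.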